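`CC(=O)[C:8]#[N+:1][O-:2].CN(C)C(=O)[C:7]#[N:6]`

Each of the two molecules carries a carbonyl group directly on a carbon that reacts. In the first, C8 bears an acetyl group and is triple-bonded to N1; N1 holds the formal positive charge and is bonded to O2, which holds the formal negative charge. The three atoms C8, N1 and O2 therefore form a chain whose two ends, C8 and O2, are open to a new partner. In the second molecule, C7 bears the dimethylamide group and is triple-bonded to N6. The step as drawn is `CC(=O)[C:8]#[N+:1][O-:2].CN(C)C(=O)[C:7]#[N:6]>>CC(=O)[c:8]1[n:1][o:2][c:7](C(=O)N(C)C)[n:6]1`. As drawn, from left to right, this step is a 1,3-dipolar cycloaddition of a nitrile oxide to a nitrile. Two bonds form, C8-N6 and O2-C7, and they close a ring of five atoms, with the acetyl group on C8 and the dimethylamide group on C7 outside it.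

How high is the saddle point on the way to that ring? How does the figure move from one kind of energy to the next, and from which zero is it counted?

One convention comes first: what follows is electronic energy at ωB97M-V/def2-TZVP on geometries from B3LYP-D3(BJ)/def2-SVP in the gas phase wherever nothing else is named, with each barrier counted from the separated molecules. The calculation finds a 10.9 kcal/mol barrier in electronic energy above the separated molecules at ωB97M-V/def2-TZVP//B3LYP-D3(BJ)/def2-SVP in the gas phase. Zero-point energy is the first term to bring in, and with it the saddle point stands at an 11.5 kcal/mol barrier in electronic energy with zero-point energy above the separated molecules at ωB97M-V/def2-TZVP//B3LYP-D3(BJ)/def2-SVP in the gas phase. Enthalpy comes next, with an 11.1 kcal/mol barrier in enthalpy above the separated molecules at ωB97M-V/def2-TZVP//B3LYP-D3(BJ)/def2-SVP in the gas phase. The step to free energy brings a 24.4 kcal/mol barrier in free energy (harmonic, 1 atm) above the separated molecules at ωB97M-V/def2-TZVP//B3LYP-D3(BJ)/def2-SVP in the gas phase. A different treatment of the low modes yields a 25.2 kcal/mol barrier in free energy (low modes after Grimme, 1 atm) above the separated molecules at ωB97M-V/def2-TZVP//B3LYP-D3(BJ)/def2-SVP in the gas phase.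

The standard state of a free energy names the reference concentration or pressure of every species, and for dissolved species that reference is a fixed molar concentration. On that reference the harmonic treatment has a 22.5 kcal/mol barrier in free energy (harmonic, 1 M) above the separated molecules at ωB97M-V/def2-TZVP//B3LYP-D3(BJ)/def2-SVP in the gas phase. The treatment after Grimme, on the same reference, has a 23.3 kcal/mol barrier in free energy (low modes after Grimme, 1 M) above the separated molecules at ωB97M-V/def2-TZVP//B3LYP-D3(BJ)/def2-SVP in the gas phase.

There remains the zero itself. The two partners also form a complex, and from that second zero the calculation places the saddle point at an 18.8 kcal/mol barrier in electronic energy above the complex of the two partners at ωB97M-V/def2-TZVP//B3LYP-D3(BJ)/def2-SVP in the gas phase. In free energy, the same zero carries a 21.6 kcal/mol barrier in free energy (harmonic, 1 atm) above the complex of the two partners at ωB97M-V/def2-TZVP//B3LYP-D3(BJ)/def2-SVP in the gas phase. As for the distance between the two zeros, counted from the complex of the two partners the barrier in electronic energy at B3LYP-D3(BJ)/def2-SVP in the gas phase is 9.3 kcal/mol higher than counted from the separated molecules. One caution: in a basis of this size each partner borrows the other's basis functions once the two are close, which lowers the complex and the transition state by a few kcal/mol against the separated molecules (basis-set superposition).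

Past the saddle point lies the product, `CC(=O)c1noc(C(=O)N(C)C)n1`, with its ring closed. The step shows a reaction energy of -41.5 kcal/mol in electronic energy between the minima at the two ends of the path at B3LYP-D3(BJ)/def2-SVP in the gas phase. The step shows a reaction energy of -48.6 kcal/mol in electronic energy between the minima at the two ends of the path at ωB97M-V/def2-TZVP//B3LYP-D3(BJ)/def2-SVP in the gas phase.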